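The reactant `C[c:7]1[nH][n:8](C)[c:3](=[O:5])[c:4]1O` is a five-membered ring that holds two neighbouring nitrogen atoms. One of them, N8, bears a methyl group and is bonded to the carbonyl carbon C3, whose oxygen is O5. The other nitrogen bears a hydrogen and is bonded to C7, which carries a methyl group of its own. Between C3 and C7 stands C4, with a hydroxyl group on it.

What has to happen to reach the product `CN1NC1(C)C(O)=C=O`? With labels the step is `C[c:7]1[nH][n:8](C)[c:3](=[O:5])[c:4]1O>>C[C:7]1([C:4](O)=[C:3]=[O:5])N[N:8]1C`. N8-C3 breaks, so the five-membered ring opens at the carbonyl carbon. N8-C7 forms, so a three-membered ring of C7 and the two nitrogen atoms closes. C7 keeps its methyl group and its link to C4, and the chain of C4, C3 and O5 now hangs outside the small ring, with the hydroxyl group still on C4.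

Which atoms take part at the saddle point? N8 leaves C3 and arrives at C7, and C4 joins these two carbons. At the saddle point the reacting atoms N8, C3, C4 and C7 form a ring of four atoms.

How high is the climb from the reactant to that saddle point? Before any value is named, the convention: energies are given in electronic energy at B3LYP-D3(BJ)/def2-SVP in the gas phase, unless something else is named, and a barrier is counted from the minimum at the reactant end of the path. For the geometry's own level the calculation gives a barrier in electronic energy above the minimum at the reactant end of the path at B3LYP-D3(BJ)/def2-SVP in the gas phase that comes to 100.6 kcal/mol.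

Where does the product lie against the reactant? The calculation gives a reaction energy of 73.6 kcal/mol in electronic energy between the minima at the two ends of the path at B3LYP-D3(BJ)/def2-SVP in the gas phase.

How much does the barrier move when the level changes? The closest relative by name comes next, with the geometries kept. The calculation gives a barrier in electronic energy above the minimum at the reactant end of the path at B3LYP/def2-SVP//B3LYP-D3(BJ)/def2-SVP in the gas phase that comes to 101.2 kcal/mol. By the calculation, going from B3LYP-D3(BJ)/def2-SVP to B3LYP/def2-SVP//B3LYP-D3(BJ)/def2-SVP, in electronic energy in the gas phase, moves the barrier, counted from the minimum at the reactant end of the path, by 0.5 kcal/mol, which counts as about the same. For the product end it finds a reaction energy of 73.8 kcal/mol in electronic energy between the minima at the two ends of the path at B3LYP/def2-SVP//B3LYP-D3(BJ)/def2-SVP in the gas phase.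

What does the next level by name give? The calculation yields a barrier in electronic energy above the minimum at the reactant end of the path at M06-2X/def2-TZVP//B3LYP-D3(BJ)/def2-SVP in the gas phase that comes to 98.8 kcal/mol. Set against the geometry's own level, going from B3LYP-D3(BJ)/def2-SVP to M06-2X/def2-TZVP//B3LYP-D3(BJ)/def2-SVP, in electronic energy in the gas phase, lowers the barrier, counted from the minimum at the reactant end of the path, by 1.8 kcal/mol. The product end comes with a reaction energy of 66.4 kcal/mol in electronic energy between the minima at the two ends of the path at M06-2X/def2-TZVP//B3LYP-D3(BJ)/def2-SVP in the gas phase.

And the remaining level? Here the calculation gives a barrier in electronic energy above the minimum at the reactant end of the path at ωB97M-V/def2-TZVP//B3LYP-D3(BJ)/def2-SVP in the gas phase that comes to 97.5 kcal/mol, and for the two ends of the path a reaction energy of 67.0 kcal/mol in electronic energy between the minima at the two ends of the path at ωB97M-V/def2-TZVP//B3LYP-D3(BJ)/def2-SVP in the gas phase. As the calculation has it, going from B3LYP-D3(BJ)/def2-SVP to ωB97M-V/def2-TZVP//B3LYP-D3(BJ)/def2-SVP, in electronic energy in the gas phase, lowers the barrier, counted from the minimum at the reactant end of the path, by 3.1 kcal/mol.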